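The forecaster's first thought on seeing `[H]/[N:9]=[C:2](\O)[CH:8]1[N:5]=[C:7]1C(N)=O>>NC(=O)[c:7]1[n:5][cH:8][c:2](O)[nH:9]1` was that the three-membered ring should open. As drawn, C8, C7 and N5 make up that ring, with N5 doubly bonded to C7. C8 carries C2, which bears a hydroxyl group and is doubly bonded to N9, while C7 carries the carboxamide group. The product contains a five-membered ring. To get there, N9-C7 forms and C7-C8 breaks.

The forecaster pictured C7 migrating from C8 to N9 through a bridged arrangement that would hold C7 between those two atoms. The forecaster reasoned that opening the small ring and gaining an aromatic ring would give a strong driving force. It argued that the carboxamide group should help C7 carry partial negative character as its bond to C8 loosens. The forecaster thought that N5 could take up electron density as C7-C8 breaks. N9 was expected to act as a reasonably good nucleophile, with its lone pair aimed at C7. These features should keep the barrier down, yet cleaving a carbon-carbon sigma bond in one concerted shift should still cost energy. The forecaster concluded that so strongly exothermic a step should have an early transition state. At that point C7-C8 should be stretched but still unsevered, and N9-C7 should still be long, with N9 only beginning to bond.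

Now to the calculation, which locates a saddle point with a single imaginary frequency of 469i cm-1. For the energies, unless something else is named, an energy here is an electronic energy at B3LYP-D3(BJ)/def2-SVP in the gas phase, and a barrier is counted from the minimum at the reactant end of the path. Getting over that saddle point takes a 51.5 kcal/mol barrier in electronic energy above the minimum at the reactant end of the path at B3LYP-D3(BJ)/def2-SVP in the gas phase. The blind forecast of 28.0 kcal/mol for the barrier in electronic energy above the minimum at the reactant end of the path at B3LYP-D3(BJ)/def2-SVP in the gas phase was 23.5 kcal/mol too low. The step as a whole has a reaction energy in electronic energy between the minima at the two ends of the path at B3LYP-D3(BJ)/def2-SVP in the gas phase that comes to -58.0 kcal/mol.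

Back at the bench chemist's main concern, the bonds themselves, the one being cut comes up next. The optimised structures have C7-C8 at 1.45 Å at the reactant end of the path, then C7-C8 at 1.71 Å at the transition state. The forecast of 2.05 Å for C7-C8 was 0.34 Å too long. Next comes the new bond, with N9-C7 at 1.37 Å at the product end of the path and N9-C7 at 1.52 Å at the transition state. The forecast of 2.15 Å for N9-C7 was 0.63 Å too long.

How far has each bond changed at the saddle point? For this question, by bond order is meant the Wiberg bond order in the IAO basis, by charge the IAO charge. The two main bonds show N9-C7 with a bond order of 0.83 at the transition state and C7-C8 with a bond order of 0.49. Around C2, the computed structure has N9-C2 with a bond order of 1.09 and C2-C8 with a bond order of 1.38. Around N5, it has C8-N5 with a bond order of 0.84 and C7-N5 with a bond order of 1.41. N9-C7 stands at 70% of its change in bond order, and C7-C8 stands at 52% of its change in bond order. On average the two forming and breaking bonds stand at 61% of their change in bond order. The pair shows a synchronicity of 0.85 at the transition state. At the transition state, N9-C7 is further along than C7-C8. The motion across the saddle point is a separate matter: of the stretching of the two forming and breaking bonds in the imaginary mode, C7-C8 makes up 86%. That leaves the position of the saddle point along the path: the blind forecast that the transition state would be early does not hold: the saddle point is late.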